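Reading the drawing first, for my own notes: in `C[C:2](=N)[CH3:9]`, the imine of acetone, C2 is the imine carbon and bears a double bond to nitrogen, an unlabelled methyl group and the methyl group C9; in `N[NH:5]N`, triazane, a chain of three nitrogens, N5 is the central atom and bears two amino groups and H5. The whole step: `C[C:2](=N)[CH3:9].N[NH:5]N>>[H]/N=[C:2](/C)[N:5](N)N.[CH4:9]`. The steps of one class all share one pattern of changing bonds between the same elements; in this step a carbon-hydrogen bond forms, a carbon-nitrogen bond forms, a carbon-carbon bond breaks and a hydrogen-nitrogen bond breaks; the members are steps that start from two molecules, taken from a public data set and computed anew. The class takes in which changing bonds share an atom and leaves out all else in a structure; in size the members go up to 10 non-hydrogen atoms. Start at the carbon end. C9-C2 breaks, which takes the methyl group C9 off the imine carbon. N5-H5 breaks too, which takes the hydrogen off the central nitrogen of the chain. The fragments swap partners: C9-H5 forms and gives methane, `[CH4:9]`, and C2-N5 forms and joins the imine carbon to the central nitrogen. At the saddle point the reacting atoms C2, C9, H5 and N5 form a ring of four atoms. New in `[H]/N=[C:2](/C)[N:5](N)N` is the C2-N5 bond: C2 now bears N5 where it bore C9, and N5 now bears C2 where it bore H5. Gas phase, electronic energies, barriers from the separated molecules; the geometries come from B3LYP-D3(BJ)/def2-SVP. 74.4 kcal/mol at M06-2X/def2-TZVP, 74.7 kcal/mol at ωB97M-V/def2-TZVP: this step's barrier moves by +0.3 kcal/mol between the two. The 90 steps of its class computed alike show +0.6 kcal/mol in the median for that change, eight of ten between +0.1 kcal/mol and +1.1 kcal/mol: this step lies inside that span. The barrier at M06-2X/def2-TZVP with the class's median added came within 0.5 kcal/mol of the barrier at ωB97M-V/def2-TZVP in eight of ten or more of these steps: allow for as much on a next step of the class. If nothing is added, this step's barrier at M06-2X/def2-TZVP is 0.3 kcal/mol off the one at ωB97M-V/def2-TZVP; the sum with the median, 75.0 kcal/mol, is 0.3 kcal/mol off, within the allowance. This step is one of the 90 steps counted.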